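A: Start with the drawing. `COC(OC)[C:6]1=[CH:3][C@@H:8](C)[N:7]=[N:9][CH2:5]1` is a ring of six atoms. N7 and N9 are joined by a double bond inside it, and a second double bond joins C3 and C6. C8 sits next to N7 and carries a methyl group and one hydrogen. C5 sits next to N9 and is a plain methylene. C6 carries the dimethoxymethyl group, and C3 carries one hydrogen and links C6 to C8.

B: Which bonds have to change?

A: C8-N7 and C5-N9 break, and N7 and N9 leave as dinitrogen. C3-C6 drops to a single bond. C8-C3 and C6-C5 rise to double bonds, and N7-N9 rises to a triple bond. The whole step is `COC(OC)[C:6]1=[CH:3][C@@H:8](C)[N:7]=[N:9][CH2:5]1>>COC(OC)[C:6](/[CH:3]=[CH:8]\C)=[CH2:5].[N:7]#[N:9]`.

B: If the same bonds change on both sides, where is the fork?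

A: In the name of the path, which goes by the product. The methyl group on C8 ends up on the new double bond, in one of two ways. One path leads to the Z-alkene, `C=C(/C=C\C)C(OC)OC`, and the other to the E-alkene, `C=C(/C=C/C)C(OC)OC`. Both start from the same reactant.

B: What would one expect from the structures alone?

A: The forecaster reasoned that a pseudoequatorial methyl would swing outward and give the E-alkene. It reasoned that a pseudoaxial methyl would swing inward and give the Z-alkene. The reactant was thought to prefer the pseudoequatorial methyl. The forecaster argued that the Z-alkene path would have to start from a flipped conformer or twist the ring on the way up. The forecaster thought that an inward methyl would be pushed toward the inner hydrogen of C5 and toward C6. It mistakenly reasoned that the dimethoxymethyl group would sit right where that methyl would arrive, though as the ring opens that group points outward, away from the methyl. The forecaster judged that the departure of dinitrogen and the developing conjugation would be alike on both paths. The forecaster expected that the E-alkene path would have the lower barrier, and it guessed a size for the gap from what an inward methyl next to a substituted carbon would cost. For the energies, what follows is electronic energy at ωB97M-V/def2-TZVP on geometries from B3LYP-D3(BJ)/def2-SVP in the gas phase wherever nothing else is named, with each barrier counted from the reactant at its lowest located minimum. The blind forecast that the E-alkene path would have the lower barrier holds: the barrier in electronic energy above the reactant at its lowest located minimum at ωB97M-V/def2-TZVP//B3LYP-D3(BJ)/def2-SVP in the gas phase on the Z-alkene path, 18.2 kcal/mol, is higher than that on the E-alkene path, 12.3 kcal/mol. On the size of the gap, the blind forecast of 3.0 kcal/mol for the gap by which the E-alkene path would lie below the other, both barriers taken in electronic energy above the reactant at its lowest located minimum at ωB97M-V/def2-TZVP//B3LYP-D3(BJ)/def2-SVP in the gas phase, came out 2.9 kcal/mol too small.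

B: So how do the two paths stand?

A: The E-alkene path is favoured over the Z-alkene path, of the paths computed. In numbers, the barrier in electronic energy above the reactant at its lowest located minimum at ωB97M-V/def2-TZVP//B3LYP-D3(BJ)/def2-SVP in the gas phase of the E-alkene path lies 5.9 kcal/mol below that of the Z-alkene path.

B: What about the products? Both sides lose dinitrogen and end in a diene.

A: For the two whole reactions, the reaction energy in electronic energy between the separate, relaxed molecules of the two sides at ωB97M-V/def2-TZVP//B3LYP-D3(BJ)/def2-SVP in the gas phase on the Z-alkene path, -33.1 kcal/mol, and that on the E-alkene path, -33.9 kcal/mol, are about the same.

B: Then look at the transition states. How far have the bonds come on each path?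

A: For the terms we need, the charges are IAO charges and the bond orders are of Wiberg's kind, in the IAO basis, at B3LYP-D3(BJ)/def2-SVP. Setting the two saddle points next to each other, the two paths are about the same in the mean share of their change in bond order that the two breaking bonds have made, the charge on C8, the charge on C5, the charge on N9 and the charge on N7, all at the transition state.

B: Is there anything that sets them apart?

A: There is the balance between the two breaking bonds. The synchronicity at the E-alkene transition state, 0.92, is smaller than that at the Z-alkene transition state, 0.98.

B: On the Z-alkene path, how do C8-N7 and C5-N9 stand against each other?

A: Reading the two bonds there, at the Z-alkene transition state, C8-N7 and C5-N9 are about equally far along.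

B: And how do the barriers look at the level of the geometries?

A: Taken there, the barrier in electronic energy above the reactant at its lowest located minimum at B3LYP-D3(BJ)/def2-SVP in the gas phase on the Z-alkene path, 13.7 kcal/mol, is higher than that on the E-alkene path, 8.4 kcal/mol.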